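The chloro member: `C[Si:9](C)(C)[C@@H:3]1[CH:5]=[CH:8][CH:6]=[C:1]1Cl>>C[Si:9](C)(C)[C:1]1(Cl)[CH:3]=[CH:5][CH:8]=[CH:6]1`. The fluoro member: `C[Si:9](C)(C)[C@@H:3]1[CH:5]=[CH:8][CH:6]=[C:1]1F>>C[Si:9](C)(C)[C:1]1(F)[CH:3]=[CH:5][CH:8]=[CH:6]1`.

The two reactions shown share their class: either one, taken from left to right as drawn, is a [1,5]-sigmatropic shift of a silyl group around a cyclopentadiene ring.

Same frame in both, the chloro member and the fluoro member alike: one five-membered carbon ring bearing a trimethylsilyl group, with one molecule on the left-hand side and one on the right-hand side. Left-hand side: C3 is the saturated ring carbon, carrying Si9 and a hydrogen, and the ring's double bonds are C1-C6 and C8-C5. Right-hand side: C1 is the saturated ring carbon, carrying Si9 and the halogen. New on the right-hand side is Si9-C1; Si9-C3 is gone. C3-C5 and C6-C8 each rise to a double bond, and C1-C6 and C8-C5 each drop to a single bond. Worth noting for later: C1 and C3 are ring neighbours. What changes from one member to the other is the halogen: chlorine in the chloro member, fluorine in the fluoro member. Its place is C1 on both sides, an atom whose bonds change. On the left-hand side it stands on a double-bonded carbon, next to C3, the atom holding Si9. On the right-hand side it shares C1 with Si9.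

Right-hand side less left-hand side, taken between the reactant and the product, each at its lowest located minimum: that is either member's reaction energy; the four numbers rest on the structures optimised at B3LYP-D3(BJ)/def2-SVP; the four reaction energies are electronic energies, computed for the gas phase; lower means further towards the negative; at 1.0 kcal/mol or less apart, two reaction energies are too close to call. For the reaction energy at B3LYP-D3(BJ)/def2-SVP the calculation returns 4.0 kcal/mol for the chloro member and 8.9 kcal/mol for the fluoro member, so that the chloro member lies 4.9 kcal/mol lower. At B3LYP-D3(BJ)/def2-TZVP the reaction energy of the chloro member is 3.9 kcal/mol and that of the fluoro member 7.8 kcal/mol; the difference comes to 3.9 kcal/mol, and the lower value belongs to the chloro member. Run the fluoro member's reaction forwards and the chloro member's backwards, on paper: the energy of that exchange is the fluoro member's reaction energy less the chloro member's. The shifts from B3LYP-D3(BJ)/def2-SVP to B3LYP-D3(BJ)/def2-TZVP are -0.1 kcal/mol (the chloro member) and -1.1 kcal/mol (the fluoro member); that takes the difference from +4.9 kcal/mol to +3.9 kcal/mol: a change of 1.0 kcal/mol. Within the class (132 counted pairs from 107 reactions), a pair's difference changes by a median of 0.4 kcal/mol, against 0.4 kcal/mol for a reaction energy alone, both as sizes; in eight pairs out of ten the change is 0.8 kcal/mol or less; a lower member can be named at B3LYP-D3(BJ)/def2-SVP in 112 pairs: at B3LYP-D3(BJ)/def2-TZVP the same member is lower in 101, the other in none, and the call is too close in 11; this pair was itself counted. In the case of one more pair from this class, take the difference at B3LYP-D3(BJ)/def2-TZVP to be its value at B3LYP-D3(BJ)/def2-SVP: within 0.8 kcal/mol of that value eight times out of ten; the ranking is kept in 101 of 112 ranked pairs; for a single reaction energy the median shift, 0.4 kcal/mol, is not above the 0.4 kcal/mol by which a difference changes; what is measured is the change of level, not the error of either level. This pair's own difference changes by 1.0 kcal/mol between the two settings, outside the rule's 0.8 kcal/mol; the chloro member stays the lower member, at B3LYP-D3(BJ)/def2-SVP and at B3LYP-D3(BJ)/def2-TZVP.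

How often such an estimate holds was counted on some computed cases of the class; for further cases it may hold less often.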